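Which bonds change, and between which atoms, in the step `[CH:9]#[N+:5][NH-:3].COC(=O)[C:6](OC(C)=O)=[CH2:1]>>COC(=O)[C@@:6]1(OC(C)=O)[NH:3][N:5]=[CH:9][CH2:1]1`, and what barrier does the calculation give for it?

C6 of the alkene carries two groups besides its double bond to C1: an acetoxy group, joined through oxygen, and a methyl ester group, joined through its carbonyl carbon. C1, the other alkene carbon, is a methylene end with two hydrogens and no further group. In the other partner, C9 bears one hydrogen and stands in a triple bond to N5; N5 carries the formal positive charge and is joined to N3, which bears one hydrogen and the formal negative charge. Hydrogen is the sole substituent on C9 and on N3. The step drawn here, read from left to right, is a 1,3-dipolar cycloaddition of a nitrile imine to an alkene.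

Two bonds form: C9-C1 joins the carbon end of the three-atom chain to the methylene end of the alkene, and N3-C6 joins the nitrogen end to the substituted alkene carbon. C1-C6 drops to a single bond, and C9-N5 drops to a double bond. No bond is drawn as broken, and no atom leaves: all atoms of both partners stay in the product. The formal charges of the chain are gone from the drawn product, which is a neutral five-membered ring of C6, N3, N5, C9 and C1. In it C6 is a ring carbon bearing the acetoxy and the methyl ester groups, with N3 and C1 as its ring neighbours; N3 and C9 each keep their hydrogen, and C1 is now a ring methylene.

Both barriers are electronic energies in the gas phase, counted from the complex of the two partners, on geometries from B3LYP-D3(BJ)/def2-SVP. Counted from the separated molecules this step's barrier at B3LYP-D3(BJ)/def2-SVP is negative, -1.8 kcal/mol: the two first bind to a complex 10.7 kcal/mol below them, and the saddle point still lies below where they started; so the barriers here count from that complex. One caution: in a basis of this size each partner borrows the other's basis functions once the two are close, which lowers the complex and the transition state by a few kcal/mol against the separated molecules (basis-set superposition). +1.2 kcal/mol: by so much this step's barrier moves from B3LYP-D3(BJ)/def2-SVP, 8.9 kcal/mol, to B3LYP-D3(BJ)/def2-TZVP, 10.1 kcal/mol. Among the 285 steps of its class computed alike the median move is +0.7 kcal/mol; between +0.1 kcal/mol and +1.5 kcal/mol lie eight of ten: this step lies inside that span. What to allow for on a next step of this class computed alike: 0.8 kcal/mol around the barrier at B3LYP-D3(BJ)/def2-SVP with the class's median added, as in eight of ten or more of these steps. For this step the sum is 9.6 kcal/mol and the barrier at B3LYP-D3(BJ)/def2-TZVP 10.1 kcal/mol: 0.5 kcal/mol apart, within the allowance; with nothing added the two barriers lie 1.2 kcal/mol apart; this step is itself among the 285 steps counted.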